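`F[C@H:5]([CH2:4][CH:9]=[CH2:6])[CH:2]=[CH2:1]`

Six carbons make up the ring in which everything happens: C1, C2, C5, C4, C9 and C6. In the starting diene `F[C@H:5]([CH2:4][CH:9]=[CH2:6])[CH:2]=[CH2:1]` they form an open chain. C5 carries the fluorine and is joined on one side to the vinyl group C2-C1 and on the other to the methylene C4. C4 in turn is bonded to C9 of the second vinyl group C9-C6. The two chain ends, C1 and C6, are both terminal alkene carbons.

Reading across to the product `F/[CH:5]=[CH:2]\[CH2:1][CH2:6][CH:9]=[CH2:4]` shows what has to change. C6-C1 forms as a new single bond between the chain ends. C4-C5 breaks, which frees the fluorinated carbon from the methylene. C5-C2 rises to a double bond, so the fluorine ends up on an alkene carbon, and C9-C4 rises to a double bond too. C2-C1 drops to a single bond, and C6-C9 drops to a single bond. At the saddle point the reacting atoms close up into a ring of six atoms, and the calculation finds that ring in a boat shape.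

Two alkenes and one single bond go in, two alkenes and one single bond come out. How high is the barrier, and how does that number depend on the level chosen for the energy? How do the two sides of the reaction compare in energy?

A word on bookkeeping comes before any number: barriers are counted from the reactant at its lowest located minimum; unless something else is named they are given in electronic energy, in the gas phase, at B3LYP-D3(BJ)/def2-SVP.

For the climb to the boat saddle point, the calculation says that on the geometries optimised at B3LYP-D3(BJ)/def2-SVP, the saddle point's and those of the minima on both sides, the barrier in electronic energy above the reactant at its lowest located minimum in the gas phase comes to 48.5 kcal/mol at ωB97M-V/def2-SVP, 48.1 kcal/mol at ωB97X-D/def2-TZVP and 40.7 kcal/mol at B3LYP-D3(BJ)/def2-SVP.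

Next come the two sides of the reaction. With the functional of the geometry the calculation gives a reaction energy of -0.1 kcal/mol in electronic energy between the separate, relaxed molecules of the two sides at B3LYP-D3(BJ)/def2-SVP in the gas phase. The next level gives a reaction energy of 0.3 kcal/mol in electronic energy between the separate, relaxed molecules of the two sides at ωB97M-V/def2-SVP//B3LYP-D3(BJ)/def2-SVP in the gas phase. The third gives a reaction energy of -0.3 kcal/mol in electronic energy between the separate, relaxed molecules of the two sides at ωB97X-D/def2-TZVP//B3LYP-D3(BJ)/def2-SVP in the gas phase.

That leaves the movement of the barrier itself. According to the calculation, going from B3LYP-D3(BJ)/def2-SVP to ωB97M-V/def2-SVP//B3LYP-D3(BJ)/def2-SVP, in electronic energy in the gas phase, raises the barrier, counted from the reactant at its lowest located minimum, by 7.8 kcal/mol. Likewise, going from B3LYP-D3(BJ)/def2-SVP to ωB97X-D/def2-TZVP//B3LYP-D3(BJ)/def2-SVP, in electronic energy in the gas phase, raises the barrier, counted from the reactant at its lowest located minimum, by 7.4 kcal/mol.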